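Notes on the azide step, for later. Reactant end of the path, every bond still as drawn on the left: `N#Cc1ccc([N:7]=[N+:6]=[N-:3])cc1.CC(=O)[C:5](C)=[CH2:1]>>CC(=O)[C@:5]1(C)[N:7](c2ccc(C#N)cc2)[N:6]=[N:3][CH2:1]1`

The step drawn here, read from left to right, is a 1,3-dipolar cycloaddition of an azide to an alkene.

Reading the left side atom by atom: the azide chain runs N7, N6, N3. N7 carries the benzene ring, and that ring has a cyano group para to the chain. N3 is the free terminal nitrogen, bonded to N6 alone. In the other molecule the double bond lies between C5 and C1. C1 is a bare methylene end, while C5 carries a methyl group and an acetyl group.

Now the right side. Those five atoms form one ring, running N7, N6, N3, C1, C5, and C5 has become a stereocentre with four different neighbours. The benzene ring, cyano group, methyl group and acetyl group appear unchanged. Two bonds form: N7-C5 joins the nitrogen bearing the benzene ring to the substituted carbon, and N3-C1 joins the terminal nitrogen to the methylene end. C5-C1 drops to a single bond, and N7-N6 drops to a single bond too. N6-N3 is drawn double on both sides.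

A reminder for later: by bond order is meant the Wiberg bond order in the IAO basis, by charge the IAO charge. Also, energies are given in electronic energy at B3LYP-D3(BJ)/def2-SVP in the gas phase and a barrier is counted from the complex of the two partners, unless something else is named.

The atoms to look at on the way up are N7 and C5, then N3 and C1. At 23% of the stretch of the path in which the bonds change, the electronic energy at B3LYP-D3(BJ)/def2-SVP in the gas phase is 15.6 kcal/mol above the complex of the two partners, with N7-C5 at 2.40 Å (bond order 0.12), N3-C1 at 2.26 Å (0.20).

How high is the top of the path? The calculation gives a barrier of 18.7 kcal/mol at B3LYP-D3(BJ)/def2-SVP in the gas phase, in electronic energy, above the complex of the two partners. Beside it stands a barrier of 23.8 kcal/mol at ωB97M-V/def2-TZVP//B3LYP-D3(BJ)/def2-SVP in the gas phase, in electronic energy, above the complex of the two partners.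

Where on the stretch does the transition state lie? The transition state comes at 42% of the stretch of the path in which the bonds change.

How far have the forming bonds come there? Early or late is judged here by the bond orders: on average the two forming bonds have come 37% of their way at the transition state (early under 40%, late over 60%), which makes it early; the place on the way, in per cent of the stretch, is a second measure.

The path has a single stage.

The optimised transition state has the five reacting atoms in a ring, and its shape is s-trans: the carbonyl group on C5 has its oxygen on the side of its bond to C5 away from the double bond C5-C1.

Past the transition state, the same four atoms are the ones to read: N7, C5, N3 and C1. At 97% of the stretch of the path in which the bonds change, the electronic energy at B3LYP-D3(BJ)/def2-SVP in the gas phase is 6.0 kcal/mol below the complex of the two partners, with N7-C5 at 1.64 Å (bond order 0.83), N3-C1 at 1.49 Å (0.98).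

The path goes on beyond the point at 97% of that stretch: the energy there is still 12.3 kcal/mol above the minimum at the product end of the path.

The step has a reaction energy of -18.3 kcal/mol at B3LYP-D3(BJ)/def2-SVP in the gas phase, in electronic energy, between the minima at the two ends of the path.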